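`O=[N+]([O-])/[CH:4]=[CH:5]/[CH:8]=[CH2:7].NC(=O)[CH:6]=[CH2:9]`

Two carbon-carbon bonds have to be made in this step, C7-C6 and C4-C9, and nothing has to be broken outright. The diene `O=[N+]([O-])/[CH:4]=[CH:5]/[CH:8]=[CH2:7]` carries a nitro group on C4 and ends in the methylene carbon C7. The alkene `NC(=O)[CH:6]=[CH2:9]` carries a primary amide group on C6 and ends in the methylene carbon C9. In the drawn structures C7-C8 drops to a single bond, C5-C4 drops to a single bond and C6-C9 drops to a single bond, while C8-C5 rises to a double bond. The product `NC(=O)[C@H:6]1[CH2:7][CH:8]=[CH:5][C@@H:4]([N+](=O)[O-])[CH2:9]1` is a cyclohexene in which the nitro-bearing C4 and the amide-bearing C6 are both joined to C9. At the saddle point the reacting atoms form a ring of six atoms, the diene is s-cis and the approach is endo.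

Geometry and frequencies of the saddle point and of the minima on both sides come from B3LYP-D3(BJ)/def2-SVP in the gas phase; every other level enters as a single point on those geometries. How high is the barrier of this step, and by how much does the number differ when another level is named beside it? A convention is needed before any energy appears: the level is B3LYP-D3(BJ)/def2-SVP in the gas phase and the energies are given in electronic energy, unless something else is named; a barrier is counted from the separated molecules.

The shifts come before the barriers, one level after another, in the order that the names of the levels suggest. As computed, set against B3LYP-D3(BJ)/def2-SVP, PBE0-D3(BJ)/def2-SVP//B3LYP-D3(BJ)/def2-SVP lowers the barrier, counted from the separated molecules, by 1.8 kcal/mol, both in electronic energy in the gas phase. Turning to the next level, set against B3LYP-D3(BJ)/def2-SVP, PBE0-D3(BJ)/def2-TZVP//B3LYP-D3(BJ)/def2-SVP raises the barrier, counted from the separated molecules, by 1.7 kcal/mol, both in electronic energy in the gas phase. Three levels remain, and each is taken in its turn. In the calculation, set against B3LYP-D3(BJ)/def2-SVP, ωB97M-V/def2-TZVP//B3LYP-D3(BJ)/def2-SVP raises the barrier, counted from the separated molecules, by 6.7 kcal/mol, both in electronic energy in the gas phase. In the next single point, set against B3LYP-D3(BJ)/def2-SVP, ωB97X-D/6-311+G(d,p)//B3LYP-D3(BJ)/def2-SVP raises the barrier, counted from the separated molecules, by 6.7 kcal/mol, both in electronic energy in the gas phase. For the remaining one, set against B3LYP-D3(BJ)/def2-SVP, ωB97X-D/def2-TZVP//B3LYP-D3(BJ)/def2-SVP raises the barrier, counted from the separated molecules, by 8.3 kcal/mol, both in electronic energy in the gas phase.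

What, then, are the barriers themselves in this order of levels? For this saddle point, on the geometries optimised at B3LYP-D3(BJ)/def2-SVP, the saddle point's and those of the minima on both sides, the barrier in electronic energy above the separated molecules in the gas phase comes to 9.7 kcal/mol at B3LYP-D3(BJ)/def2-SVP, 8.0 kcal/mol at PBE0-D3(BJ)/def2-SVP, 11.4 kcal/mol at PBE0-D3(BJ)/def2-TZVP, 16.4 kcal/mol at ωB97M-V/def2-TZVP, 16.5 kcal/mol at ωB97X-D/6-311+G(d,p) and 18.0 kcal/mol at ωB97X-D/def2-TZVP.

The same question can be put to the energy of the whole step, from the two separate reactants to the cyclohexene. The geometry's own level yields a reaction energy of -45.9 kcal/mol in electronic energy between the separate, relaxed molecules of the two sides at B3LYP-D3(BJ)/def2-SVP in the gas phase. The next two single points give a reaction energy of -55.9 kcal/mol in electronic energy between the separate, relaxed molecules of the two sides at PBE0-D3(BJ)/def2-SVP//B3LYP-D3(BJ)/def2-SVP in the gas phase and a reaction energy of -47.6 kcal/mol in electronic energy between the separate, relaxed molecules of the two sides at PBE0-D3(BJ)/def2-TZVP//B3LYP-D3(BJ)/def2-SVP in the gas phase. Then comes a reaction energy of -46.4 kcal/mol in electronic energy between the separate, relaxed molecules of the two sides at ωB97M-V/def2-TZVP//B3LYP-D3(BJ)/def2-SVP in the gas phase. The series closes with a reaction energy of -46.9 kcal/mol in electronic energy between the separate, relaxed molecules of the two sides at ωB97X-D/6-311+G(d,p)//B3LYP-D3(BJ)/def2-SVP in the gas phase and a reaction energy of -44.6 kcal/mol in electronic energy between the separate, relaxed molecules of the two sides at ωB97X-D/def2-TZVP//B3LYP-D3(BJ)/def2-SVP in the gas phase.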